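`C/[C:1](C1CC1)=[S+:8]\[O-:5].N#C[C:3]#[C:7]C#N`

The ring we want at the saddle point has five atoms, C1, S8, O5, C7 and C3, and they come from this step: `C/[C:1](C1CC1)=[S+:8]\[O-:5].N#C[C:3]#[C:7]C#N>>C[C@:1]1(C2CC2)[S:8][O:5][C:7](C#N)=[C:3]1C#N`. The step drawn here, read from left to right, is a 1,3-dipolar cycloaddition of a sulfine (a thiocarbonyl oxide) to an alkyne.

Let us walk round the drawing. C1 carries a methyl group and a cyclopropyl ring, and it is double-bonded to S8. S8 bears a formal positive charge and holds O5, which bears a formal negative charge. C3 and C7 are the two alkyne carbons, each with a cyano group. Two new bonds must form, C1-C3 and O5-C7. C1-S8 drops to a single bond. C3-C7 is drawn triple on the left and double on the right.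

The saddle point and the minima on both sides come from an optimisation at B3LYP-D3(BJ)/def2-SVP, and every other level we take up today is a single point on those geometries. So we have three questions on the board. How high is the saddle point? What is the reaction energy? How far do these two numbers differ from level to level?

Barriers are counted from the separated molecules; unless something else is named they are given in electronic energy, in the gas phase, at B3LYP-D3(BJ)/def2-SVP. We begin with a barrier of 6.1 kcal/mol in electronic energy above the separated molecules at B3LYP-D3(BJ)/def2-SVP in the gas phase. Beside it we write a -58.2 kcal/mol reaction energy in electronic energy between the separate, relaxed molecules of the two sides at B3LYP-D3(BJ)/def2-SVP in the gas phase.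

Now we keep the basis set and change the name of the method. Here the step has a barrier of 15.6 kcal/mol in electronic energy above the separated molecules at B3LYP/def2-SVP//B3LYP-D3(BJ)/def2-SVP in the gas phase. For the two sides we note a -48.9 kcal/mol reaction energy in electronic energy between the separate, relaxed molecules of the two sides at B3LYP/def2-SVP//B3LYP-D3(BJ)/def2-SVP in the gas phase. Set against B3LYP-D3(BJ)/def2-SVP, B3LYP/def2-SVP//B3LYP-D3(BJ)/def2-SVP raises the barrier, counted from the separated molecules, by 9.4 kcal/mol, both in electronic energy in the gas phase.

The same basis set serves once more. On this line of the board we put a barrier of 5.1 kcal/mol in electronic energy above the separated molecules at PBE0-D3(BJ)/def2-SVP//B3LYP-D3(BJ)/def2-SVP in the gas phase. Next to it goes a -66.0 kcal/mol reaction energy in electronic energy between the separate, relaxed molecules of the two sides at PBE0-D3(BJ)/def2-SVP//B3LYP-D3(BJ)/def2-SVP in the gas phase.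

Two names remain, and each brings a basis set of its own. The calculation gives a barrier of 9.0 kcal/mol in electronic energy above the separated molecules at M06-2X/6-311+G(d,p)//B3LYP-D3(BJ)/def2-SVP in the gas phase. The two sides stand apart by a -60.2 kcal/mol reaction energy in electronic energy between the separate, relaxed molecules of the two sides at M06-2X/6-311+G(d,p)//B3LYP-D3(BJ)/def2-SVP in the gas phase. Set against B3LYP-D3(BJ)/def2-SVP, M06-2X/6-311+G(d,p)//B3LYP-D3(BJ)/def2-SVP raises the barrier, counted from the separated molecules, by 2.9 kcal/mol, both in electronic energy in the gas phase.

That leaves the bottom line of our board, where we enter a barrier of 18.2 kcal/mol in electronic energy above the separated molecules at ωB97X-D/def2-TZVP//B3LYP-D3(BJ)/def2-SVP in the gas phase. Under it we write a -48.4 kcal/mol reaction energy in electronic energy between the separate, relaxed molecules of the two sides at ωB97X-D/def2-TZVP//B3LYP-D3(BJ)/def2-SVP in the gas phase. Set against B3LYP-D3(BJ)/def2-SVP, ωB97X-D/def2-TZVP//B3LYP-D3(BJ)/def2-SVP raises the barrier, counted from the separated molecules, by 12.1 kcal/mol, both in electronic energy in the gas phase.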